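What can be read off the drawing before any number is asked for? The reactant `O=[CH:2][CH2:4][C@@H:7]1N[C@@H:9]1[CH3:6]` is a three-membered ring of one nitrogen and the two carbons C7 and C9. C9 bears a methyl group, whose carbon is C6 and one of whose hydrogens is H6. C7 bears a methylene, C4, and C4 bears the formyl carbon C2. The products are `[CH2:4]=[CH:7]N[CH:9]=[CH2:6]` and `[CH2:2]=O`. Setting the two drawings side by side, C6-H6 breaks, C9-C7 breaks, C4-C2 breaks, and C2-H6 forms. C6-C9 rises to a double bond and C7-C4 rises to a double bond. The reacting atoms H6, C6, C9, C7, C4 and C2 form a ring of six atoms at the transition state.

What would one guess without a computer? The forecaster reasoned that breaking three sigma bonds would be costly. It reasoned that hydrogen would be delivered to a carbonyl carbon with poor overlap, and it expected the opening of the small ring and the nitrogen lone pair to ease the cost somewhat. The forecaster judged the ring bond C9-C7 to be weak and supported by the lone pair, so it expected that bond to be largely broken at the saddle point. The forecaster thought that C4-C2 would be considerably stretched there, and it expected this bond to be the less advanced of the two.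

Bond orders (Wiberg, IAO basis) and IAO charges are ours, at B3LYP-D3(BJ)/def2-SVP on the geometries of the data set of Grambow, Pattanaik and Green, as is any energy named at that level. The saddle point and the energies at B97-D3/def2-mSVP are that set's own: electronic energies with zero-point energy in the gas phase, each side as the set optimised it, the molecules of a side together as one complex. The set checked that the motion of the imaginary mode fits the bonds that change, and it reports no path followed down from the saddle point.

How long are the four forming and breaking bonds at the saddle point? The optimised structure has lengths of 1.29 Å for C2-H6 and 1.40 Å for C6-H6 and 1.98 Å for C9-C7 and 2.05 Å for C4-C2 at the transition state. For reference, the two carbon-carbon bonds show a C9-C7 distance of 1.49 Å in the reactant and a C4-C2 distance of 1.51 Å. On the ring bond: the blind forecast of 2.15 Å for C9-C7 at the transition state is 0.17 Å longer than the calculated value. The forecast of 2.00 Å for C4-C2 is 0.05 Å shorter than the calculated value and counts as a hit.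

Lengths alone do not say how far a bond has come, so what do the bond orders say? In shares of change, C9-C7 has made 62% of its change in bond order, and C4-C2 has made 60% of its change in bond order. As to these two bonds set against each other, the blind forecast that C9-C7 would be further along than C4-C2 at the transition state stays open: the calculation does not settle it. And the hydrogen? C6-H6 and C2-H6 are about equally far along at the transition state. Over the whole ring, on average the four forming and breaking bonds stand at 60% of their change in bond order at the transition state, and this is a late transition state. The two bonds that become double stand at a C6-C9 bond order of 1.43 at the transition state and a C7-C4 bond order of 1.45.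

Only now the question of height. The calculation finds a barrier above the reactant that comes to 59.3 kcal/mol. Against that number, the blind forecast of 72.0 kcal/mol for the barrier lies 12.7 kcal/mol over the calculated value. How do the two sides compare? The step has a reaction energy that comes to 11.0 kcal/mol. The way back has a reverse barrier of 48.2 kcal/mol above the products' complex.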